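The step `COC(OC)[C:6]([CH:2]=[CH2:4])=[N+:3]=[N-:1]>>COC(OC)[C:6]1=[CH:2][CH2:4][N:1]=[N:3]1` has a dimethoxymethyl group on C6, and the same carbon carries the diazo unit and the vinyl group. The step drawn here, read from left to right, is a 1,5-electrocyclisation of a vinyldiazo compound to a 3H-pyrazole.

The reactant is an open chain with C6 at its branch point. Three substituents meet at that carbon: the acetal carbon with its two methoxy groups, the vinyl carbon C2 and the nitrogen N3. C6 bears no hydrogen. C2 bears one hydrogen and is doubly bonded to C4, the terminal methylene carbon, which bears two. The diazo unit runs from C6 through N3 to N1, with a formal positive charge on N3 and a formal negative charge on the terminal N1. Neither nitrogen bears a hydrogen. The atoms N1, N3, C6, C2 and C4 make up an unbranched path with N1 and C4 at its two ends, and the dimethoxymethyl group hangs from the middle of that path. None of the bonds that change lies inside this group.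

One bond forms: C4-N1 joins the two ends of the path. C4-C2 drops to a single bond, and so does C6-N3. C2-C6 rises to a double bond. N3 and N1 are drawn doubly bonded on both sides of the arrow. The product is a five-membered ring with no formal charges. New in it are the C4-N1 bond and the double bond between C2 and C6. C4, still bearing two hydrogens, is now the saturated ring carbon, and N1 is bonded to it.

Both barriers count from the reactant at its lowest located minimum, at B3LYP-D3(BJ)/def2-SVP in the gas phase, with geometries and harmonic frequencies of that level; in this class one molecule passes through the saddle point. Vibrations keep half a quantum each even at absolute zero: the zero-point energy; its change on the way to the saddle point goes into the barrier. This reaction's barrier: 24.9 kcal/mol in electronic energy, 24.1 kcal/mol with zero-point energy; the correction is -0.8 kcal/mol. 57 reactions of the class are counted: their median correction is -1.0 kcal/mol, and four of five run from -1.2 kcal/mol to -0.8 kcal/mol. A margin of 0.2 kcal/mol around the electronic barrier less 1.0 kcal/mol took in at least four in five of these reactions: keep it for a further reaction. 24.9 kcal/mol less 1.0 kcal/mol leaves 23.9 kcal/mol; computed: 24.1 kcal/mol; the gap, 0.2 kcal/mol, lies inside the margin.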